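Two bonds change as drawn in `c1(N(n2c3c(cccc3)cc2)CCC)ncn[c:7](c1)[Cl:9].[NH:5]1CCCC1>>C1CCC[NH+:5]1[c:7]1cc(N(n2ccc3ccccc32)CCC)ncn1.[Cl-:9]`: C7-N5 forms and C7-Cl9 breaks. As drawn, the step is an attack of a neutral amine at a chlorine-bearing heteroaryl carbon. What else can you read off the drawings? In the reactants C7 bears Cl9, and N5 carries H5 in the pyrrolidine ring. In the product N5 bears H5, C7 and a positive formal charge, and Cl9 stands alone as chloride.

How high is the barrier of this step? Is that one number or several? What does the kind of energy do to it, and from where do you count it?

One convention before any number: numbers mean gas-phase electronic energy, measured from the separated molecules, if nothing else is said. The origin of both geometries and energies is OrbMol v2, a neural network potential.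

Now the height. The substrate and the pyrrolidine face a 12.6 kcal/mol barrier in electronic energy above the separate molecules. That is one figure for this saddle point. What do you get when you leave bare electronic energy and go as far as free energy? Here the low modes are treated after Grimme: each vibration's entropy lies between that of a harmonic oscillator and that of a free rotor, the softer vibrations standing closer to the rotor, while zero-point energy and enthalpy stay harmonic. The step now carries a 28.3 kcal/mol barrier in free energy (low modes treated after Grimme, at 298 K and 1 atm) above the separated molecules. The barrier measured from the separate molecules goes up by 15.7 kcal/mol once free energy is used instead of electronic energy. A single initial conformer underlies the barrier.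

And the zero of the count? When two partners react, you have two candidates: the molecules apart, or the pair gathered in one minimum. Take the pair, and this step carries a 21.2 kcal/mol barrier in electronic energy above the complex of both partners. Counting from the complex of both partners instead of the separated molecules puts 8.6 kcal/mol on the electronic barrier. Switch to free energy, and the pair faces a 22.6 kcal/mol barrier in free energy above the partners' complex.

Where does the step lead? The step shows a reaction energy of -14.4 kcal/mol in electronic energy between the two end minima, where the products stay together as an ion pair (from the complex, not from the separate molecules). The potential was built to copy ωB97M-V with def2-TZVPD. A fit to DFT on similar steps lowered the energy of the saddle point by three tenths of a kcal/mol.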